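Exam question: follow the reaction `c1ccc([C:9]#[N+:3][CH2-:1])cc1.C[CH:2]=[CH2:8]>>C[C@@H:2]1[C:9](c2ccccc2)=[N:3][CH2:1][CH2:8]1` from the reactant end to the product end, and state the height of its barrier and the place of its transition state.

Answer. Two bonds have to be made, C9-C2 and C1-C8, and none is drawn as broken. C2-C8 drops to a single bond. In `c1ccc([C:9]#[N+:3][CH2-:1])cc1` the chain runs from C9, which carries the phenyl ring, through N3 to C1, the methylene end. N3 carries the formal positive charge and C1 the formal negative charge. In `C[CH:2]=[CH2:8]` C2 carries the methyl group, C8 is the terminal methylene carbon, and a double bond joins the two. C9 has to bond to C2 and C1 to C8, while N3 stays between C9 and C1. The carbon-nitrogen triple bond of the left side stands as a carbon-nitrogen double bond on the right. Each of C1 and C8 is a methylene carbon on the right, and C2 carries one hydrogen. C9 carries no hydrogen on either side. The product `C[C@H]1CCN=C1c1ccccc1` holds a ring of five atoms and carries no formal charges. The methyl group and the phenyl ring stand as substituents of that ring, on neighbouring atoms.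

The step drawn here, read from left to right, is a 1,3-dipolar cycloaddition of a nitrile ylide to an alkene.

The matters left to settle are the height of the barrier and the place of the transition state on the path. For reading C9-C2 and C1-C8 along the way, the bond orders are of Wiberg's kind, in the IAO basis. Here the level is B3LYP-D3(BJ)/def2-SVP in the gas phase, energies are told in electronic energy and a barrier is measured from the complex of the two partners, save where something else is named.

Watch the pairs C9-C2 and C1-C8 on the climb. Once 26% of the stretch of the path in which the bonds change lies behind, the electronic energy at B3LYP-D3(BJ)/def2-SVP in the gas phase has come to 8.1 kcal/mol above the complex of the two partners; C9-C2 measures 2.54 Å (bond order 0.14), C1-C8 measures 2.67 Å (0.14).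

Where does the transition state lie? The transition state lies at 38% of the stretch of the path in which the bonds change.

How high is the barrier there? The calculation finds a 9.1 kcal/mol barrier above the complex of the two partners, in electronic energy at B3LYP-D3(BJ)/def2-SVP in the gas phase. Beside it stands a 10.9 kcal/mol barrier above the complex of the two partners, in electronic energy at ωB97M-V/def2-TZVP//B3LYP-D3(BJ)/def2-SVP in the gas phase.

How far have the two new bonds come at the transition state? Early or late is judged here by the bond orders: on average the two forming bonds have come 24% of their way at the transition state (early under 40%, late over 60%), which makes it early; the place on the way, in per cent of the stretch, is a second measure. Along the path the bonds change in one stage.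

The bonds to read again are C9-C2 and C1-C8. Once 98% of the stretch of the path in which the bonds change lies behind, the electronic energy at B3LYP-D3(BJ)/def2-SVP in the gas phase has come to 48.1 kcal/mol below the complex of the two partners; C9-C2 measures 1.78 Å (bond order 0.89), C1-C8 measures 1.62 Å (0.96). The point at 98% of that stretch is not the path's end: its energy stands 18.5 kcal/mol above the minimum at the product end of the path. For the whole step there is a reaction energy that comes to -66.6 kcal/mol between the minima at the two ends of the path, in electronic energy at B3LYP-D3(BJ)/def2-SVP in the gas phase. With the geometries unchanged, a better level, ωB97M-V/def2-TZVP, gives this step a reaction energy of -73.7 kcal/mol.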